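Two bonds are at stake in the step `CC[C:9]([CH2:4]C)([O-:5])[C:8](C(F)F)=[O:1]>>CC[C:9](=[O:5])[C@@:8](C(F)F)([CH2:4]C)[O-:1]`: C4-C8 forms and C9-C4 breaks. On the left side, C9 carries O5 with its negative charge, two ethyl groups, one of them attached through C4, and C8. C8 is a carbonyl carbon, double-bonded to O1, and it also bears the difluoromethyl group. On the right side, C4 and its methyl group stand on C8, while C9 keeps its other ethyl group. O5-C9 rises to a double bond, C8-O1 drops to a single bond, and the negative charge stands on O1. As drawn, C8 then carries four different groups: O1, C4, C9 and the difluoromethyl group.

The step drawn here, read from left to right, is an alpha-ketol rearrangement of an alkoxide, a carbon group passing from the carbinol carbon to the carbonyl carbon.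

How high does the saddle point between these two structures stand? A height needs a convention before it can be quoted. Here the level is ωB97M-V/def2-TZVP//B3LYP-D3(BJ)/ma-def2-SVP (with p functions on hydrogen) in a conductor-like polarizable continuum model of water, energies are told in electronic energy and a barrier is measured from the reactant at its lowest located minimum, save where something else is named; the geometries were optimised in that medium too. For this rearrangement, the calculation finds a barrier of 17.7 kcal/mol in electronic energy above the reactant at its lowest located minimum at ωB97M-V/def2-TZVP//B3LYP-D3(BJ)/ma-def2-SVP (with p functions on hydrogen) in a conductor-like polarizable continuum model of water.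

From which other point can the count begin? One molecule enters the step, and its path has a minimum of its own at the reactant end. Counted from there, the step has a barrier of 17.7 kcal/mol in electronic energy above the minimum at the reactant end of the path at ωB97M-V/def2-TZVP//B3LYP-D3(BJ)/ma-def2-SVP (with p functions on hydrogen) in a conductor-like polarizable continuum model of water.

What does the height of the same saddle point become at other levels of theory? Four levels can be set side by side on one set of structures. Keeping the structures of the saddle point and of the minima on both sides as B3LYP-D3(BJ)/ma-def2-SVP (with p functions on hydrogen) gave them, the barrier in electronic energy above the reactant at its lowest located minimum in a conductor-like polarizable continuum model of water is 14.5 kcal/mol at B3LYP-D3(BJ)/ma-def2-SVP (with p functions on hydrogen), 14.2 kcal/mol at B3LYP-D3(BJ)/def2-TZVP, 17.2 kcal/mol at ωB97X-D/def2-TZVP and 17.7 kcal/mol at ωB97M-V/def2-TZVP.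

Where does the step lead once C4 has reached C8 and the charge stands on O1?

The step has a reaction energy of -9.5 kcal/mol in electronic energy between the minima at the two ends of the path at B3LYP-D3(BJ)/ma-def2-SVP (with p functions on hydrogen) in a conductor-like polarizable continuum model of water.

It also has a reaction energy of -9.1 kcal/mol in electronic energy between the minima at the two ends of the path at ωB97M-V/def2-TZVP//B3LYP-D3(BJ)/ma-def2-SVP (with p functions on hydrogen) in a conductor-like polarizable continuum model of water.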